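In the step `CC(=O)OC[C:8]#[N+:7][CH-:6]/[CH:2]=[N:9]/C>>CC(=O)OC[c:8]1[n:9](C)[cH:2][cH:6][n:7]1`, the bond to be made is C8-N9, and the drawing shows no bond that breaks. As drawn, from left to right, this step is a ring closure of a C-imidoyl nitrile ylide to an imidazole. The drawing also redistributes bonds along the chain that joins the two ends: C2-N9 drops to a single bond, C6-C2 rises to a double bond, and C8-N7 goes from triple to double. The reactant is an open chain running through C8, N7, C6, C2 and N9, with a formal plus charge on N7 and a formal minus charge on the neighbouring C6. C8 carries the acetoxymethyl group, N9 carries a methyl group, and C2 and C6 carry one hydrogen each. Neither of the two groups takes part in the drawn bond changes. The drawn product holds a five-membered ring. The two ends of the chain, C8 and N9, are the atoms that gain a new partner. How close do they stand at the saddle point?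

The optimised structure of the saddle point places C8-N9 at 2.63 Å at the transition state, set against C8-N9 at 1.38 Å at the product end of the path. The bond orders are of Wiberg's kind, in the IAO basis and the charges are IAO charges, at B3LYP-D3(BJ)/def2-SVP. How far has the new bond come at this point, and what has happened along the chain? C8-N9 has made 7% of its change in bond order at the transition state, with a bond order of 0.16 for C8-N9. Along the chain, the same structure has a bond order of 1.13 for C6-C2, a bond order of 1.99 for C8-N7 and a bond order of 1.79 for C2-N9. Where between reactant and product does this structure lie? The saddle point is early. Has charge passed between the two ends on the way there? N9 carries -0.29 e on N9 at the reactant end of the path and -0.28 e on N9 at the transition state. C8 carries -0.01 e on C8 at the reactant end of the path and 0.04 e on C8 at the transition state.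

The height of the barrier comes next, and unless the sentence names something else, read every energy as electronic energy at B3LYP-D3(BJ)/def2-TZVP on geometries from B3LYP-D3(BJ)/def2-SVP in the gas phase and every barrier as measured from the reactant at its lowest located minimum. The calculation gives a barrier that comes to 5.0 kcal/mol above the reactant at its lowest located minimum, in electronic energy at B3LYP-D3(BJ)/def2-TZVP//B3LYP-D3(BJ)/def2-SVP in the gas phase. What does surrounding the molecule with a continuum do to this height? The barrier, counted from the reactant at its lowest located minimum, rises by 1.1 kcal/mol on the way from the gas phase into the SMD (solvation model based on density) continuum model of acetonitrile, at B3LYP-D3(BJ)/def2-SVP, in electronic energy. For the second medium, the barrier, counted from the reactant at its lowest located minimum, moves by 0.7 kcal/mol on the way from the gas phase into the SMD (solvation model based on density) continuum model of toluene, at B3LYP-D3(BJ)/def2-SVP, in electronic energy: the two values count as about the same. Where does the step end? The closure of the ring comes with a reaction energy that comes to -54.7 kcal/mol between the reactant and the product, each at its lowest located minimum, in electronic energy at B3LYP-D3(BJ)/def2-TZVP//B3LYP-D3(BJ)/def2-SVP in the gas phase. On the same geometries the more reliable ωB97M-V/def2-TZVP gives this step a reaction energy of -64.0 kcal/mol.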